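Start with what sits on the atoms that react in `C[CH:7]=[N+:2]=[N-:4].Clc1ccccc1C[C:1]#[CH:8]>>C[C@@H:7]1[N:2]=[N:4][CH:8]=[C:1]1Cc1ccccc1Cl`. C7, the carbon end of the diazo unit, carries a methyl group and one hydrogen, and N2 links it to the end nitrogen N4. In the alkyne, C8 is the bare terminal carbon with its hydrogen. C1 carries a methylene group that leads to a benzene ring, and the chlorine sits on the ring carbon next to the one bearing that methylene.

The step drawn here, read from left to right, is a 1,3-dipolar cycloaddition of a diazo compound to an alkyne.

C7-C1 and N4-C8 are the two new bonds. C7-N2 drops to a single bond, and C1-C8 drops from a triple to a double bond. The product `C[C@@H:7]1[N:2]=[N:4][CH:8]=[C:1]1Cc1ccccc1Cl` is a ring of five atoms, with C7 as its one saturated ring carbon.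

The forecaster reasoned that the group on C1 would give the triple bond no electronic activation. The forecaster thought the chlorine would have essentially no influence at that distance. The forecaster expected the methyl group on C7 to speed the addition slightly. An unactivated alkyne should be a moderate partner, and the barrier should lie in the range of diazo additions to simple alkynes. The forecaster expected the step to be strongly exothermic. It reasoned that two sigma bonds would be gained for one alkyne pi bond and one nitrogen-nitrogen pi contribution.

How high is the climb? For this step, here the level is ωB97M-V/def2-TZVP//B3LYP-D3(BJ)/def2-SVP in the gas phase, energies are told in electronic energy and a barrier is measured from the separated molecules, save where something else is named. The calculation finds a barrier that comes to 14.3 kcal/mol in electronic energy above the separated molecules at ωB97M-V/def2-TZVP//B3LYP-D3(BJ)/def2-SVP in the gas phase. As for the height of this step, the blind forecast of 16.0 kcal/mol for the barrier in electronic energy above the separated molecules at ωB97M-V/def2-TZVP//B3LYP-D3(BJ)/def2-SVP in the gas phase turned out 1.7 kcal/mol too high, which counts as a hit.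

A reaction mixture also offers a second place to count from, the complex that the two partners form. Counting from there, the calculation gives a barrier that comes to 19.3 kcal/mol in electronic energy above the complex of the two partners at ωB97M-V/def2-TZVP//B3LYP-D3(BJ)/def2-SVP in the gas phase. The method used for the geometries has its own gap between the two zeros. Counted from the complex of the two partners the barrier in electronic energy at B3LYP-D3(BJ)/def2-SVP in the gas phase is 6.9 kcal/mol higher than counted from the separated molecules. Keep basis-set superposition in mind: with a double-zeta basis, partners that sit close use each other's basis functions, so the complex and the saddle point both come out a few kcal/mol too low relative to the separated molecules.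

Now keep the geometries and change the method. With the saddle point and the minima on both sides kept as optimised at B3LYP-D3(BJ)/def2-SVP, the barrier in electronic energy above the separated molecules in the gas phase comes to 10.2 kcal/mol at B3LYP-D3(BJ)/def2-SVP, 18.0 kcal/mol at B3LYP/6-31G(d), 12.0 kcal/mol at PBE0-D3(BJ)/def2-TZVP, 13.9 kcal/mol at ωB97X-D/6-311+G(d,p) and 14.3 kcal/mol at ωB97M-V/def2-TZVP. Taking the changes one at a time, in electronic energy in the gas phase, the change from B3LYP-D3(BJ)/def2-SVP to B3LYP/6-31G(d)//B3LYP-D3(BJ)/def2-SVP raises the barrier, counted from the separated molecules, by 7.8 kcal/mol. Then, in electronic energy in the gas phase, the change from B3LYP-D3(BJ)/def2-SVP to PBE0-D3(BJ)/def2-TZVP//B3LYP-D3(BJ)/def2-SVP raises the barrier, counted from the separated molecules, by 1.8 kcal/mol. Next, in electronic energy in the gas phase, the change from B3LYP-D3(BJ)/def2-SVP to ωB97X-D/6-311+G(d,p)//B3LYP-D3(BJ)/def2-SVP raises the barrier, counted from the separated molecules, by 3.7 kcal/mol.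

Solvent comes after that, with two continuum models for each of two solvents. Going from the gas phase to a conductor-like polarizable continuum model of acetonitrile at B3LYP-D3(BJ)/def2-SVP, in electronic energy, raises the barrier, counted from the separated molecules, by 1.7 kcal/mol. Going from the gas phase to the SMD (solvation model based on density) continuum model of acetonitrile at B3LYP-D3(BJ)/def2-SVP, in electronic energy, raises the barrier, counted from the separated molecules, by 1.5 kcal/mol. Going from the gas phase to a conductor-like polarizable continuum model of toluene at B3LYP-D3(BJ)/def2-SVP, in electronic energy, moves the barrier, counted from the separated molecules, by 1.0 kcal/mol: the two values count as about the same. Going from the gas phase to the SMD (solvation model based on density) continuum model of toluene at B3LYP-D3(BJ)/def2-SVP, in electronic energy, raises the barrier, counted from the separated molecules, by 1.2 kcal/mol.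

Where does the step lead? The path ends with a -53.7 kcal/mol reaction energy in electronic energy between the minima at the two ends of the path at ωB97M-V/def2-TZVP//B3LYP-D3(BJ)/def2-SVP in the gas phase. The geometry method gives a -50.3 kcal/mol reaction energy in electronic energy between the minima at the two ends of the path at B3LYP-D3(BJ)/def2-SVP in the gas phase. The separated molecules give a -58.7 kcal/mol reaction energy in electronic energy between the separate, relaxed molecules of the two sides at ωB97M-V/def2-TZVP//B3LYP-D3(BJ)/def2-SVP in the gas phase. The blind forecast of -45.0 kcal/mol for the reaction energy in electronic energy between the separate, relaxed molecules of the two sides at ωB97M-V/def2-TZVP//B3LYP-D3(BJ)/def2-SVP in the gas phase turned out 13.7 kcal/mol too high.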